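A: The step as drawn is `COC(OC)[C@H:5]1[C:8](=O)[CH:1]=[C:6]1c1ccccc1>>COC(OC)/[CH:5]=[C:6](/c1ccccc1)[CH:1]=[C:8]=O`.

B: Which bonds have to be made and which broken?

A: C8-C5 breaks, and that is the one bond lost. No bond forms between atoms that were apart. C8-C1 rises to a double bond, C6-C5 rises to a double bond, and C1-C6 drops to a single bond.

B: Walk me round the reactant, `COC(OC)[C@H]1C(=O)C=C1c1ccccc1`. What does each ring atom carry?

A: It is a four-membered ring of C5, C8, C1 and C6. C8 is the carbonyl carbon, C1 bears one hydrogen and shares the ring double bond with C6, and C6 bears the phenyl group. C5 bears one hydrogen and the dimethoxymethyl group, and it is the one stereocentre as drawn.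

B: What happens to the electrons of C8-C5?

A: In curved arrows, the pair of C8-C5 goes into C6-C5, and the pi pair of C1-C6 goes into C8-C1. That takes two arrows, and the ring is open.

B: And what does the open chain look like?

A: `COC(/[CH:5]=[C:6](\[CH:1]=[C:8]=O)c1ccccc1)OC` is a chain of four carbons in the order C5, C6, C1, C8. C8 now has double bonds to C1 and to its oxygen. That end of the chain is a ketene.

B: What has become of the stereocentre at C5?

A: It is gone: C5 now has three neighbours, C6, its hydrogen and the dimethoxymethyl carbon. Across C6-C5, the product as drawn has the dimethoxymethyl group on the side of C1, opposite the phenyl group.

B: So the phenyl group and the dimethoxymethyl group stay on their carbons throughout. How high is the barrier to this opening?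

A: Energies are electronic, at B3LYP-D3(BJ)/def2-SVP; the barrier is counted from the minimum at the reactant end of the path; each number in a solvent rests on single points at the gas-phase geometries and is set against the gas phase; 0.5 kcal/mol or less counts as about the same.

B: The calculation gives this ring opening a barrier of 28.1 kcal/mol in the gas phase.

A: Acetonitrile raises the barrier by 2.0 kcal/mol in the conductor-like model and raises it by 2.2 kcal/mol in SMD.

B: Toluene raises the barrier by 1.1 kcal/mol in the conductor-like model and raises it by 1.3 kcal/mol in SMD.

A: In the conductor-like model the barrier comes out 0.9 kcal/mol higher in acetonitrile than in toluene.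

B: Charges are IAO charges.

A: The labelled atoms are the four ring carbons C5, C8, C1 and C6 of the reactant as drawn; C8-C5 breaks, C8-C1 and C6-C5 rise to double bonds, and C1-C6 drops to a single bond.

B: The labelled atoms bear 0.21 e more charge, whatever its sign, at the transition state than at the reactant end of the path.

A: Take 100 steps computed alike whose labelled atoms bear over 0.10 e more charge, signs aside, at the transition state: acetonitrile in the conductor-like model lowers the barrier in 62 of them, leaves it about the same in 21 and raises it in 17; this step is among the 17 with the higher barrier; in SMD acetonitrile raises this step's barrier.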